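Take the step as drawn: `C[SiH:2](C)[C:3](c1ccc(Br)cc1)=[O:9]>>C[SiH:2](C)[O:9][C:3]c1ccc(Br)cc1`. On the left, Si2 carries two methyl groups and one hydrogen and is bonded to C3. C3 also carries a benzene ring with bromine para to it, and a double bond to O9. On the right, Si2 keeps its methyl groups and its hydrogen and is bonded to O9, and C3 is left with two neighbours as drawn, the ring and O9. What must change can be read off the drawing: Si2-O9 forms, Si2-C3 breaks, and C3-O9 drops to a single bond. As drawn, from left to right, this step is a 1,2-shift of silicon from carbon to oxygen in an acylsilane.

That drawing leaves open what a sceptic has to ask. How high is the saddle point between these two structures, and how far does that number depend on the level chosen? How do the two ends of the step stand to each other? The saddle point and the minima on both sides were optimised at B3LYP-D3(BJ)/def2-SVP, and every other level here is a single point on those structures. The level here is B3LYP-D3(BJ)/def2-SVP in the gas phase and the kind of energy electronic energy, save where another is named; a barrier is measured from the reactant at its lowest located minimum.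

Start where the structures were found. The calculation finds a barrier of 36.0 kcal/mol above the reactant at its lowest located minimum, in electronic energy at B3LYP-D3(BJ)/def2-SVP in the gas phase. What happens when the basis set is exchanged on the same structures? The single point delivers a barrier of 33.9 kcal/mol above the reactant at its lowest located minimum, in electronic energy at B3LYP-D3(BJ)/6-31G(d)//B3LYP-D3(BJ)/def2-SVP in the gas phase. Now keep that basis set and put in another functional: this step then has a barrier of 31.6 kcal/mol above the reactant at its lowest located minimum, in electronic energy at M06-2X/6-31G(d)//B3LYP-D3(BJ)/def2-SVP in the gas phase. What comes of a further basis set with that functional? Here the step has a barrier of 29.3 kcal/mol above the reactant at its lowest located minimum, in electronic energy at M06-2X/def2-TZVP//B3LYP-D3(BJ)/def2-SVP in the gas phase. One functional remains to be tried, on that same basis set, and it returns a barrier of 31.7 kcal/mol above the reactant at its lowest located minimum, in electronic energy at PBE0-D3(BJ)/def2-TZVP//B3LYP-D3(BJ)/def2-SVP in the gas phase.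

Now the other end of the step. What separates the two minima? The level of the geometry has a reaction energy between the reactant and the product, each at its lowest located minimum, in electronic energy at B3LYP-D3(BJ)/def2-SVP in the gas phase that comes to 30.3 kcal/mol. The exchanged basis set brings a reaction energy between the reactant and the product, each at its lowest located minimum, in electronic energy at B3LYP-D3(BJ)/6-31G(d)//B3LYP-D3(BJ)/def2-SVP in the gas phase that comes to 29.8 kcal/mol. Next comes a reaction energy between the reactant and the product, each at its lowest located minimum, in electronic energy at M06-2X/6-31G(d)//B3LYP-D3(BJ)/def2-SVP in the gas phase that comes to 26.7 kcal/mol. The same functional with the further basis set delivers a reaction energy between the reactant and the product, each at its lowest located minimum, in electronic energy at M06-2X/def2-TZVP//B3LYP-D3(BJ)/def2-SVP in the gas phase that comes to 23.2 kcal/mol. The remaining functional closes the series with a reaction energy between the reactant and the product, each at its lowest located minimum, in electronic energy at PBE0-D3(BJ)/def2-TZVP//B3LYP-D3(BJ)/def2-SVP in the gas phase that comes to 28.6 kcal/mol.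

A sceptic still wants each difference in the barrier spelled out against the level of the geometry, in the same order. For the exchanged basis set, set against B3LYP-D3(BJ)/def2-SVP, B3LYP-D3(BJ)/6-31G(d)//B3LYP-D3(BJ)/def2-SVP lowers the barrier, counted from the reactant at its lowest located minimum, by 2.1 kcal/mol, both in electronic energy in the gas phase. For the second functional on that basis set, set against B3LYP-D3(BJ)/def2-SVP, M06-2X/6-31G(d)//B3LYP-D3(BJ)/def2-SVP lowers the barrier, counted from the reactant at its lowest located minimum, by 4.4 kcal/mol, both in electronic energy in the gas phase. With the further basis set, set against B3LYP-D3(BJ)/def2-SVP, M06-2X/def2-TZVP//B3LYP-D3(BJ)/def2-SVP lowers the barrier, counted from the reactant at its lowest located minimum, by 6.7 kcal/mol, both in electronic energy in the gas phase. And for the remaining functional, set against B3LYP-D3(BJ)/def2-SVP, PBE0-D3(BJ)/def2-TZVP//B3LYP-D3(BJ)/def2-SVP lowers the barrier, counted from the reactant at its lowest located minimum, by 4.3 kcal/mol, both in electronic energy in the gas phase.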